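The diene `[CH2:6]=[CH:1][C:3](=[CH2:4])Br` carries a bromine on C3, one of its inner carbons, and has methylene ends at C4 and C6. Its partner is an aldehyde, `C[CH:2]=[O:8]` in the methyl member and `[O:8]=[CH:2]C(F)(F)F` in the trifluoromethyl member. Two bonds form, C6-C2 and C4-O8, and the ring of the product `C[C@H:2]1[CH2:6][CH:1]=[C:3](Br)[CH2:4][O:8]1` has six atoms. In the same step C1-C3 rises to a double bond, while C6-C1, C3-C4 and C2-O8 each drop to a single bond. The one group that differs sits on the carbonyl carbon C2, an atom that gains a bond.

What should that group do? From the structures one would expect the reaction to rest on the diene's filled orbital reaching into the empty orbital of the carbon-oxygen double bond. The forecaster pictured that empty orbital as concentrated on C2. The forecaster reasoned that a methyl group would push density toward C2 and raise that orbital. It expected a trifluoromethyl group to pull density away from C2 and lower the orbital. The forecaster concluded that the trifluoromethyl member would have the lower barrier, and it expected the size of that group to trim the margin somewhat.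

Barriers are counted from the separated molecules; unless something else is named they are given in electronic energy, in the gas phase, at ωB97M-V/def2-TZVP//B3LYP-D3(BJ)/def2-SVP. The blind forecast that the trifluoromethyl member would have the lower barrier holds: the barrier in electronic energy above the separated molecules at ωB97M-V/def2-TZVP//B3LYP-D3(BJ)/def2-SVP in the gas phase for the methyl member, 27.5 kcal/mol, is higher than that for the trifluoromethyl member, 18.7 kcal/mol. On the size of the margin, the blind forecast of 7.0 kcal/mol for the gap by which the trifluoromethyl member would lie below the other, both barriers taken in electronic energy above the separated molecules at ωB97M-V/def2-TZVP//B3LYP-D3(BJ)/def2-SVP in the gas phase, came out 1.8 kcal/mol too small, which counts as a hit. In the calculation, the barrier in electronic energy above the separated molecules at ωB97M-V/def2-TZVP//B3LYP-D3(BJ)/def2-SVP in the gas phase of the trifluoromethyl member lies 8.8 kcal/mol below that of the methyl member.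

What do the two transition states look like, bond by bond? Bond orders are Wiberg bond orders in the IAO basis and charges are IAO charges, at B3LYP-D3(BJ)/def2-SVP. The bond that forms at the carbon bearing the group is C6-C2. The two members are about the same in the share of its change in bond order that C6-C2 has made, the charge on C6, the charge on C4 and the charge on O8, all at the transition state. The other forming bond is C4-O8, and the share of its change in bond order that C4-O8 has made at the transition state of the trifluoromethyl member, 32%, is smaller than that at the transition state of the methyl member, 40%. On the atom that carries the group, the charge on C2 at the transition state of the methyl member, 0.18 e, is more positive than that at the transition state of the trifluoromethyl member, 0.11 e.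

Where does the step end? The reaction energy in electronic energy between the separate, relaxed molecules of the two sides at ωB97M-V/def2-TZVP//B3LYP-D3(BJ)/def2-SVP in the gas phase for the trifluoromethyl member, -36.5 kcal/mol, is lower than that for the methyl member, -28.2 kcal/mol.

One question remains: how do the barriers stand with the method that optimised the structures? The barrier in electronic energy above the separated molecules at B3LYP-D3(BJ)/def2-SVP in the gas phase for the methyl member, 22.0 kcal/mol, is higher than that for the trifluoromethyl member, 12.7 kcal/mol.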